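Question: for the cycloaddition `Cl[C:1]#[N+:3][O-:4].COC(=O)[C:2](OC(C)=O)=[CH2:7]>>COC(=O)[C@@:2]1(OC(C)=O)[O:4][N:3]=[C:1](Cl)[CH2:7]1`, how high is the barrier, and from which starting point and at which level is it counted?

Start with the drawn structures. In `[O-:4][N+:3]#[C:1]Cl` the carbon C1 bears a chlorine and is joined to N3, which carries the formal positive charge beside the negatively charged O4. In `[CH2:7]=[C:2](OC(C)=O)C(=O)OC` the carbon C2 bears a methyl ester group and an acetoxy group, and C7 is an unsubstituted methylene end. C1-C7 forms and O4-C2 forms, so a ring closes. The product `COC(=O)[C@:2]1(OC(C)=O)[CH2:7][C:1](Cl)=[N:3][O:4]1` is a five-membered ring in which C2 sits next to the ring oxygen and keeps both of its groups.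

The forecaster reasoned that the chlorine would make the dipole more reactive. It reasoned that the ester group would bring the orbitals of the two partners close in energy, so that the barrier should be low for this class. The forecaster thought that the two groups on C2 would add something to the barrier. For the reaction energy, the forecaster argued that exchanging two pi bonds for two sigma bonds should release much energy, and it expected the lost conjugation of the enol ester to take some of this back.

Now the convention: the level is ωB97M-V/def2-TZVP//B3LYP-D3(BJ)/def2-SVP in the gas phase and the energies are given in electronic energy, unless something else is named; a barrier is counted from the separated molecules. For the saddle point, whose reacting atoms form a ring of five atoms and whose methyl ester carbonyl group is s-cis to the reacting double bond, the calculation gives a barrier of 6.9 kcal/mol in electronic energy above the separated molecules at ωB97M-V/def2-TZVP//B3LYP-D3(BJ)/def2-SVP in the gas phase. The blind forecast of 11.0 kcal/mol for the barrier in electronic energy above the separated molecules at ωB97M-V/def2-TZVP//B3LYP-D3(BJ)/def2-SVP in the gas phase lies 4.1 kcal/mol over the calculated value. On the energy of the whole step, the blind forecast of -44.0 kcal/mol for the reaction energy in electronic energy between the separate, relaxed molecules of the two sides at ωB97M-V/def2-TZVP//B3LYP-D3(BJ)/def2-SVP in the gas phase lies 19.9 kcal/mol over the calculated value.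

Next, the starting point of the count. The two partners form a complex on their way to the saddle point, and counting from there yields a barrier of 13.2 kcal/mol in electronic energy above the complex of the two partners at ωB97M-V/def2-TZVP//B3LYP-D3(BJ)/def2-SVP in the gas phase. At the level of the geometries themselves, counted from the complex of the two partners the barrier in electronic energy at B3LYP-D3(BJ)/def2-SVP in the gas phase is 8.8 kcal/mol higher than counted from the separated molecules. One caution: in a basis of this size each partner borrows the other's basis functions once the two are close, which lowers the complex and the transition state by a few kcal/mol against the separated molecules (basis-set superposition).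

Finally, the level of theory. With the structures left unchanged, on the geometries optimised at B3LYP-D3(BJ)/def2-SVP, the saddle point's and those of the minima on both sides, the barrier in electronic energy above the separated molecules in the gas phase comes to 1.2 kcal/mol at B3LYP-D3(BJ)/def2-SVP, 9.5 kcal/mol at M06-2X/def2-TZVP, 5.8 kcal/mol at ωB97X-D/def2-SVP, 9.1 kcal/mol at ωB97X-D/def2-TZVP and 6.9 kcal/mol at ωB97M-V/def2-TZVP. Two shifts against the geometry's own level can be named for the triple-zeta functionals: set against B3LYP-D3(BJ)/def2-SVP, M06-2X/def2-TZVP//B3LYP-D3(BJ)/def2-SVP raises the barrier, counted from the separated molecules, by 8.3 kcal/mol, both in electronic energy in the gas phase, and set against B3LYP-D3(BJ)/def2-SVP, ωB97X-D/def2-TZVP//B3LYP-D3(BJ)/def2-SVP raises the barrier, counted from the separated molecules, by 8.0 kcal/mol, both in electronic energy in the gas phase. In the basis of the geometries, set against B3LYP-D3(BJ)/def2-SVP, ωB97X-D/def2-SVP//B3LYP-D3(BJ)/def2-SVP raises the barrier, counted from the separated molecules, by 4.6 kcal/mol, both in electronic energy in the gas phase.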